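A: The forecaster could see the structures, the bonds that change, the level and the medium; it could see no number of the calculation.

B: Then start from the structures.

A: The reaction as drawn is `COC(=O)[C:8](COC/[CH:4]=[CH:5]/[CH:9]=[CH2:3])=[CH2:7]>>COC(=O)[C@:8]12COC[C@H:4]1[CH:5]=[CH:9][CH2:3][CH2:7]2`.

B: What class of step is that?

A: As drawn, from left to right, this step is an intramolecular Diels-Alder reaction.

B: Read the atoms for me.

A: C3, C9, C5 and C4 make up the diene chain, with double bonds C3-C9 and C5-C4. C7-C8 is the other double bond, and C8 carries the ester group. A chain of methylene, ether oxygen and methylene joins C4 to C8.

B: And what changes?

A: Two bonds form, C3-C7 and C4-C8. C9-C5 rises to a double bond. C3-C9 drops to a single bond, C5-C4 drops to a single bond and C7-C8 drops to a single bond. The product holds a six-membered carbon ring fused to a five-membered ring that contains the ether oxygen.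

B: What would one expect from these structures alone?

A: The forecaster reasoned that the ester group on C8 would lower the empty orbital of the dienophile and make the two new bonds unequal. It expected C3-C7 to be the shorter of the two at the saddle point and C4-C8 the longer, because C8 would become a quaternary centre beside the ester group and the tether.

B: And what should the climb cost?

A: The forecaster judged that ring closure within one molecule would pay little in entropy. It thought the short tether and the ether oxygen would add some conformational cost. It assumed that the dienophile would be moderately activated. From those terms it inferred a figure for the barrier.

B: And the place of the saddle point along the path?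

A: The forecaster concluded that the transition state would be central because the step should be strongly exergonic and both bonds should still be long.

B: Geometry first, then.

A: The optimised saddle point has C3-C7 measuring 2.13 Å at the transition state. The forecast of 2.15 Å for C3-C7 is 0.02 Å longer than the calculated value and counts as a hit.

B: And the other new bond?

A: The same structure then shows C4-C8 measuring 2.39 Å. The forecast of 2.50 Å for C4-C8 is 0.11 Å longer than the calculated value and counts as a hit. For scale, the path ends with C3-C7 measuring 1.53 Å at the product end of the path and C4-C8 measuring 1.54 Å.

B: How many stages does the path have?

A: The path has a single stage.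

B: Now the electrons.

A: Charges are IAO charges and bond orders are Wiberg bond orders in the IAO basis, at B3LYP-D3(BJ)/def2-SVP. The saddle point carries a bond order of 0.42 for C3-C7 at the transition state and a bond order of 0.25 for C4-C8. The diene chain shows a bond order of 1.47 for C3-C9, a bond order of 1.36 for C9-C5 and a bond order of 1.53 for C5-C4. The alkene bearing the ester group shows a bond order of 1.45 for C7-C8.

B: Put those on a scale.

A: C3-C7 stands at 42% of its change in bond order, and C4-C8 stands at 26% of its change in bond order. On average the two forming bonds stand at 34% of their change in bond order. The blind forecast that the transition state would be central does not hold: this is an early transition state.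

B: Energies last.

A: The setting, unless another is named: free energy (harmonic, 1 atm), B3LYP-D3(BJ)/def2-TZVP//B3LYP-D3(BJ)/def2-SVP, the gas phase, with a barrier measured from the reactant at its lowest located minimum. Over the whole step the calculation gives a -21.8 kcal/mol reaction energy at B3LYP-D3(BJ)/def2-TZVP//B3LYP-D3(BJ)/def2-SVP in the gas phase, in free energy (harmonic, 1 atm), between the reactant and the product, each at its lowest located minimum.

B: And the barrier?

A: Keeping the structures of the saddle point and of the minima on both sides as B3LYP-D3(BJ)/def2-SVP gave them, the barrier in free energy (harmonic, 1 atm) above the reactant at its lowest located minimum in the gas phase is 22.5 kcal/mol at B3LYP-D3(BJ)/def2-SVP, 29.5 kcal/mol at B3LYP/6-31G(d), 24.5 kcal/mol at M06-2X/6-31G(d), 27.4 kcal/mol at M06-2X/def2-TZVP and 25.2 kcal/mol at B3LYP-D3(BJ)/def2-TZVP. The blind forecast of 27.0 kcal/mol for the barrier in free energy (harmonic, 1 atm) above the reactant at its lowest located minimum at B3LYP-D3(BJ)/def2-TZVP//B3LYP-D3(BJ)/def2-SVP in the gas phase lies 1.8 kcal/mol over the calculated value and counts as a hit. For steps of this kind the more reliable ωB97M-V/def2-TZVP puts the reaction energy about 10 kcal/mol lower than B3LYP-D3(BJ)/def2-TZVP does, which would make it about -32 kcal/mol in free energy for this step.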